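What happens in the step `COC(=O)[C:4](=[CH2:2])[CH2:5][O:6][C:9](SC)=[S:3]>>COC(=O)[C:4]([CH2:2][S:3][C:9](SC)=[O:6])=[CH2:5]`, and what barrier does it carry? C9 bears a methylthio group and is double-bonded to the sulfur S3; its third bond goes to O6. O6 links C9 to the methylene carbon C5, and C5 is attached to C4. C4 carries a methyl ester group and is double-bonded to the terminal methylene carbon C2. As drawn, from left to right, this step is a concerted [3,3] rearrangement of an O-allylic thiono compound to the S-allylic thiolo compound. S3-C2 forms, joining the sulfur to the methylene carbon, and O6-C5 breaks, parting the oxygen from C5. C9-O6 rises to a double bond and S3-C9 drops to a single bond. C5-C4 rises to a double bond and C4-C2 drops to a single bond. At the saddle point the reacting atoms form a ring of six atoms with a boat shape. The product carries a carbonyl group at C9, a sulfur bridge from C9 to C2, and a new terminal methylene group at C5. On geometries from B3LYP-D3(BJ)/def2-SVP throughout: electronic energies in the gas phase, with barriers from the reactant at its lowest located minimum. At B3LYP-D3(BJ)/def2-SVP this step's barrier is 20.3 kcal/mol, at B3LYP-D3(BJ)/def2-TZVP 19.9 kcal/mol: a move by -0.4 kcal/mol. For that change the class's median is -1.4 kcal/mol over 201 steps computed alike; eight of ten lie between -2.1 kcal/mol and -0.8 kcal/mol; this step lies over the upper end of that span. What to allow for on a next step of this class computed alike: 0.7 kcal/mol around the barrier at B3LYP-D3(BJ)/def2-SVP with the class's median added, as in eight of ten or more of these steps. Left as it stands, this step's 20.3 kcal/mol at B3LYP-D3(BJ)/def2-SVP lies 0.4 kcal/mol from its barrier at B3LYP-D3(BJ)/def2-TZVP; once the median is added the distance is 1.0 kcal/mol (the sum: 18.9 kcal/mol): outside the allowance; for this one step adding the median widens the miss. This step is one of the 201 steps counted.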